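`FC(F)(F)[C:2]#[N+:6][S-:3].COC(=O)[C:1]#[C:4]C(F)(F)F`

Two new bonds have to be made: C2-C4 forms between the carbon of one reactant and an alkyne carbon of the other, and S3-C1 forms between the sulfur and the second alkyne carbon. Nothing has to be broken outright. C2-N6 and C4-C1, both drawn as triple bonds, give up bond order and stay on as ring bonds. The whole reaction, with the reacting atoms labelled, is `FC(F)(F)[C:2]#[N+:6][S-:3].COC(=O)[C:1]#[C:4]C(F)(F)F>>COC(=O)[c:1]1[s:3][n:6][c:2](C(F)(F)F)[c:4]1C(F)(F)F`.

One reactant is the nitrile sulfide `FC(F)(F)C#[N+][S-]`, labelled `FC(F)(F)[C:2]#[N+:6][S-:3]`. Its three reacting atoms form a chain: C2, then N6, then S3. N6 carries the formal positive charge and S3 the formal negative one. S3 is a terminal atom with nothing on it but its link to N6. C2 bears a trifluoromethyl group.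

The other reactant is the alkyne `COC(=O)C#CC(F)(F)F`, labelled `COC(=O)[C:1]#[C:4]C(F)(F)F`. It has a different group on each end and no hydrogen on either alkyne carbon. C1 bears a methyl ester, attached through the ester's carbonyl carbon. C4 bears a trifluoromethyl group.

The product is `COC(=O)c1snc(C(F)(F)F)c1C(F)(F)F`, an isothiazole: a five-membered ring of one sulfur, one nitrogen and three carbons. Its labels are `COC(=O)[c:1]1[s:3][n:6][c:2](C(F)(F)F)[c:4]1C(F)(F)F`. Walking round the ring from the ester carbon, the atoms run C1, S3, N6, C2, C4 and back to C1. S3 and N6 remain neighbours, as they were in the nitrile sulfide. The ester group stays on C1, which now sits next to S3. One trifluoromethyl group stays on C2, next to N6, and the other stays on C4, so the two trifluoromethyl groups end up on neighbouring ring carbons. Every atom of both reactants is still there in the product, and nothing is split off.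

39 reactions that we have computed ourselves make up a card of this reaction's class: each, as drawn, a 1,3-dipolar cycloaddition of a nitrile sulfide to an alkyne, each with a path that joins its two ends; all of them pair a nitrile sulfide with an internal alkyne, and vary in the group on the nitrile sulfide's carbon and in the group on the beta carbon of the alkynoate. At ωB97M-V/def2-TZVP//B3LYP-D3(BJ)/def2-SVP in the gas phase, all energies are electronic; a barrier counts from the separated molecules. From 2.6 kcal/mol to 9.3 kcal/mol run the middle eight tenths of the card's barriers; the median of all is 5.6 kcal/mol. Tried on its own members, each left out in turn, the median of the others misses the calculated barrier by 2.5 kcal/mol on the mean; 44% of these estimates lie within two kcal/mol. Left out in its turn, this reaction is given 5.9 kcal/mol. The barrier from the calculation itself is 3.9 kcal/mol. This barrier lies inside the span in which eight of ten of the card's barriers lie. The estimate came out 2.0 kcal/mol too high, a miss about as large as the card's mean error of 2.5 kcal/mol. At the saddle point, C2-C4: between 2.30 Å and 2.51 Å in eight of ten of the card's reactions, 2.41 Å by the card's estimate, 2.56 Å in the calculation; S3-C1: between 2.61 Å and 2.88 Å in eight of ten of the card's reactions, 2.71 Å by the card's estimate, 2.65 Å in the calculation. Judged by how far the bond changes have come, the transition state is early.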